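The bonds to be made in `CCC[C:6]#[N+:1][S-:5].c1cc([C:9]#[CH:4])co1>>CCC[c:6]1[n:1][s:5][c:9](-c2ccoc2)[cH:4]1` are C6-C4 and S5-C9, and no bond between the reacting atoms is broken outright. The step drawn here, read from left to right, is a 1,3-dipolar cycloaddition of a nitrile sulfide to an alkyne.

The nitrile sulfide `CCC[C:6]#[N+:1][S-:5]` is an open chain of three reacting atoms. C6 is joined to N1 by a triple bond, and N1 is joined to S5 by a single bond. N1 carries a formal positive charge and S5 a formal negative charge. C6 bears a propyl group, and S5 is bonded to N1 alone.

The alkyne `[CH:4]#[C:9]c1ccoc1` supplies the other two reacting atoms, C4 and C9, joined by a triple bond. It is a terminal alkyne: C4 bears a hydrogen, and C9 bears a furan ring. That ring is attached through a carbon that is not bonded to the ring oxygen, and it is drawn unchanged on both sides of the arrow.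

As drawn, C6-C4 links the propyl-bearing carbon of the nitrile sulfide to the hydrogen-bearing carbon of the alkyne, and S5-C9 links the sulfur to the furan-bearing carbon. C6-N1 and C4-C9, both triple in the reactants, are ring bonds in the product.

The product holds one new five-membered ring, made up of one sulfur, one nitrogen and three carbons. In that ring C6 bears the propyl group, C4 the hydrogen and C9 the furan ring, while N1 and S5 carry no formal charge.

Geometries from B3LYP-D3(BJ)/def2-SVP; on them electronic energies in the gas phase, barriers from the separated molecules. This step's barrier is 13.2 kcal/mol at M06-2X/def2-TZVP and 12.0 kcal/mol at ωB97M-V/def2-TZVP: it moves by -1.2 kcal/mol. Over 322 steps of the class, computed alike, that change has a median of -1.8 kcal/mol; its middle eight tenths run from -2.5 kcal/mol to -1.2 kcal/mol: this step lies at the upper edge of that span. Add the class's median to a barrier at M06-2X/def2-TZVP: in eight of ten or more of these steps the sum lay within 0.7 kcal/mol of the barrier at ωB97M-V/def2-TZVP; on a next step of the class allow for as much. For this step the sum is 11.4 kcal/mol and the barrier at ωB97M-V/def2-TZVP 12.0 kcal/mol: 0.6 kcal/mol apart, within the allowance; with nothing added the two barriers lie 1.2 kcal/mol apart; this step is one of the 322 steps counted.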